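The forecaster's first thought on seeing `C([N:9](CCC[CH2:2][Br:3])[C@H](C)c1cc(Br)ccc1)c1cc2c(cccc2)[nH]1>>c1ccc(cc1Br)[C@H]([N+:9]1(CCC[CH2:2]1)Cc1[nH]c2c(cccc2)c1)C.[Br-:3]` was that charge would have to be paid for. What happens here is a ring closure in which an amine drives out bromide from its own chain.

The reactant is neutral. The product side holds a cation with a five-membered ring and a quaternary nitrogen, and beside it a bromide anion. In the reactant N9 carries three groups: a four-carbon chain whose terminal carbon C2 bears Br3, a carbon bearing a methyl group and a bromophenyl ring, and a methylene linked to an indole.

How high should the barrier be? The forecaster reasoned that in the gas phase only the attraction within the ion pair would pay for separating the charges. It expected that cost to push the barrier up. It thought bromide a good leaving group, and it judged the primary carbon C2 open to attack. It also reasoned that the tether would ease the positioning and that a five-membered ring closure would suit the backside attack. The indole ring hydrogen might lean toward the departing bromide and help. The aryl groups might also stabilise the growing charge. It thought the two groups on N9 would work against the ring closure. The forecaster concluded with one figure for the barrier after weighing these.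

What should the transition state look like? The forecaster reasoned that it would be late. It expected C2-Br3 to be stretched hard because charge had to develop. It also expected N9-C2 to be fairly short because that transition state would be late.

Now the calculation. OrbMol v2 (a neural network potential) yielded both energies and geometries. Numbers mean gas-phase electronic energy, counted from the starting minimum.

How large is the barrier? The calculation arrives at a 31.2 kcal/mol barrier. The blind guess of 22.0 kcal/mol for the barrier ended up 9.2 kcal/mol too low. The barrier comes from one starting conformer.

And the energy balance of the step? Here the computation shows a reaction energy of 0.2 kcal/mol between the path's two minima, where the products stay together as an ion pair.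

How far have the two bonds changed at the transition state? GFN2-xTB supplied the bond orders, of Wiberg's kind. The computed structure has N9-C2 with a bond order of 0.32 at the saddle point alongside C2-Br3 with a bond order of 0.57. By these bond orders, the transition state lies earlier than the forecaster expected.

Now the lengths, with the breaking bond taken on its own. Computed values begin with C2-Br3 at 1.95 Å at the path's start, and next comes C2-Br3 at 2.46 Å at the saddle point. The guess of 2.60 Å for C2-Br3 proved 0.14 Å too long.

That leaves the new bond between N9 and C2. Here the optimised geometries have N9-C2 of length 1.52 Å at the path's end, and next comes N9-C2 at 2.04 Å at the saddle point. The forecast of 2.05 Å for N9-C2 was 0.01 Å too long. The potential imitates ωB97M-V in def2-TZVPD. The reaction energy is uphill only because nothing solvates the ions in the gas phase: in a polar solvent such a ring closure runs downhill, to the ammonium salt.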